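What stands on the reacting atoms can be read before anything is computed. The azide `COC(=O)[N:1]=[N+:2]=[N-:8]` has three nitrogens in a row: N1 carries the ester group, N2 sits in the middle, and N8 at the other end carries no substituent. The alkyne `C[C:9]#[C:7]C(F)(F)F` is unsymmetrical: C9 bears a methyl group and C7 bears the trifluoromethyl group.

Nothing in that drawing fixes which end of the azide meets which end of the alkyne, and that is the whole fork. On path 1, drawn as `COC(=O)[N:1]=[N+:2]=[N-:8].C[C:9]#[C:7]C(F)(F)F>>COC(=O)[n:1]1[n:2][n:8][c:7](C(F)(F)F)[c:9]1C`, N1-C9 and N8-C7 form, and the product `COC(=O)[n:1]1[n:2][n:8][c:7](C(F)(F)F)[c:9]1C` has the methyl group on the ring carbon next to N1. On path 2, drawn as `COC(=O)[N:1]=[N+:2]=[N-:8].C[C:9]#[C:7]C(F)(F)F>>COC(=O)[n:1]1[n:2][n:8][c:9](C)[c:7]1C(F)(F)F`, N1-C7 and N8-C9 form, and the product `COC(=O)n1nnc(C)c1C(F)(F)F` has the trifluoromethyl group in that place. Both products hold a five-membered ring.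

What could be said of this fork from the structures alone? The forecaster reasoned that N1 would carry the larger share of the occupied frontier orbital and that N8 would be the more electrophilic end. It reasoned that the pull of the trifluoromethyl group would give C9 the larger empty-orbital lobe and that C7 would be the better match for N8. The forecaster thought that this pairing would join N1 to C9 and N8 to C7. A second argument was expected to point the same way: the trifluoromethyl group on the carbon bonding to N1 would come into closer contact with the ester group than a methyl group would. The forecaster expected that path 1 would have the lower barrier, and it guessed a figure for the gap between the two barriers.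

First the terms: the level is ωB97M-V/def2-TZVP//B3LYP-D3(BJ)/def2-SVP in the gas phase, the energies are given in electronic energy and a barrier is counted from the separated molecules, unless something else is named. The blind forecast that path 1 would have the lower barrier holds: the barrier in electronic energy above the separated molecules at ωB97M-V/def2-TZVP//B3LYP-D3(BJ)/def2-SVP in the gas phase on path 2, 21.2 kcal/mol, is higher than that on path 1, 19.8 kcal/mol. On the size of the separation, the blind forecast of 2.0 kcal/mol for the gap by which path 1 would lie below the other, both barriers taken in electronic energy above the separated molecules at ωB97M-V/def2-TZVP//B3LYP-D3(BJ)/def2-SVP in the gas phase, came out 0.6 kcal/mol too large, which counts as a hit.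

Which way does the gap run, and how wide is it? Path 1 is favoured over path 2, of the paths computed, and the barrier in electronic energy above the separated molecules at ωB97M-V/def2-TZVP//B3LYP-D3(BJ)/def2-SVP in the gas phase of path 2 lies 1.4 kcal/mol above that of path 1.

A barrier height leaves open the structure at the top. How long are the two forming bonds at each saddle point? Start with the bonds at N1 and N8. N1-C9 at the transition state of path 1, 2.24 Å, is longer than N8-C7, 2.16 Å. On the rival route, N1-C7 at the transition state of path 2, 2.19 Å, is longer than N8-C9, 2.13 Å.

A length is a different measure from a bond's progress, and the second needs its own definition: bond orders are Wiberg bond orders in the IAO basis, at B3LYP-D3(BJ)/def2-SVP. Does the difference in length between the two forming bonds mean that one of them has come further than the other? N8-C7 and N1-C9 are about equally far along at the transition state of path 1, and at the transition state of path 2, N8-C9 and N1-C7 are about equally far along.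

Where on the path do these saddle points lie? The transition state is early in both paths. Can the two saddle points be told apart by their progress? Set beside each other, the two paths are about the same in the mean share of their change in bond order that the two forming bonds have made and the synchronicity, all at the transition state.

Now the other end of each path, where the two rings differ by the places of the methyl and trifluoromethyl groups. The reaction energy in electronic energy between the separate, relaxed molecules of the two sides at ωB97M-V/def2-TZVP//B3LYP-D3(BJ)/def2-SVP in the gas phase on path 1, -67.8 kcal/mol, is lower than that on path 2, -63.6 kcal/mol.

A last question concerns the method used for the energies: does the order of the two barriers hang on it? The barrier in electronic energy above the separated molecules at B3LYP-D3(BJ)/def2-SVP in the gas phase on path 1, 13.5 kcal/mol, is lower than that on path 2, 14.6 kcal/mol.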